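`C/[C:3]([CH3:2])=[CH:4]/[CH:8]=[N:5]/CC#N`

Two methyl groups sit on C3 of the starting imine, and one of them, C2, carries the hydrogen H2. C3 is joined to C4 by a double bond, C4 to C8 by a single bond, and C8 to N5 by a double bond. The nitrogen N5, at the other end of this chain, bears a cyanomethyl group, which ends in a cyano group. The reaction as drawn is `C/[C:3]([CH3:2])=[CH:4]/[CH:8]=[N:5]/CC#N>>C[C:3](=[CH2:2])/[CH:4]=[CH:8]\[NH:5]CC#N`. The drawing requires that H2-C2 breaks and H2-N5 forms. C2-C3 and C4-C8 each rise to a double bond, while C3-C4 and C8-N5 each drop to a single bond. As drawn, from left to right, this step is a [1,5] sigmatropic shift of hydrogen from a methyl group, cis to the imine carbon and facing the lone pair of nitrogen, to the nitrogen of a 1-azadiene, giving a dienamine.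

The forecaster pictured H2 moving across the chain through a cyclic arrangement. The forecaster reasoned that such a shift would pass through one transition state, with no intermediate on the way. The forecaster thought that partial breaking of a strong carbon-hydrogen bond would raise the barrier, and it thought that nitrogen as the receiving atom would lower it somewhat. The forecaster argued that the cyanomethyl group would slightly counteract this by making the nitrogen less basic. The forecaster reasoned that trading an imine for an enamine would be slightly uphill, and it judged that the transition state would be central. The forecaster concluded that the carbon-hydrogen bond at C2 would change before the nitrogen-hydrogen bond.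

What follows is electronic energy at B3LYP-D3(BJ)/def2-SVP in the gas phase, with each barrier counted from the minimum at the reactant end of the path, wherever nothing else is named. Bond orders are Wiberg bond orders in the IAO basis.

The bonds to look at are H2-N5 and H2-C2: 27% into the stretch of the path in which the bonds change, the electronic energy at B3LYP-D3(BJ)/def2-SVP in the gas phase stands at 20.4 kcal/mol above the minimum at the reactant end of the path; H2-N5 is 1.55 Å long (bond order 0.20), H2-C2 is 1.19 Å long (0.71).

Where on the path does the transition state lie? The transition state comes at 41% of the stretch of the path in which the bonds change. The climb to that saddle point comes out as a barrier of 30.3 kcal/mol above the minimum at the reactant end of the path, in electronic energy at ωB97M-V/def2-TZVP//B3LYP-D3(BJ)/def2-SVP in the gas phase. The path's own profile carries a barrier of 26.8 kcal/mol above the minimum at the reactant end of the path, in electronic energy at B3LYP-D3(BJ)/def2-SVP in the gas phase. The blind forecast of 32.0 kcal/mol for the barrier in electronic energy above the minimum at the reactant end of the path at B3LYP-D3(BJ)/def2-SVP in the gas phase turned out 5.2 kcal/mol too high.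

How far have the bonds come at that saddle point? The blind forecast that the transition state would be central holds: judged by how far the bond changes have come at the transition state, 52% on average (under 40% early, over 60% late), the transition state is central; the per cent of the stretch says where it lies on the way, which is another measure.

H2-C2 is half changed at 40% of the stretch of the path in which the bonds change, and H2-N5 is half changed at 41% of that stretch. Turning to the sequence of the two bonds, the blind forecast that H2-C2 would change before H2-N5 along the path stays open: the calculation does not settle it. The forecast that the path would run in one stage holds: the path runs in one stage.

The bonds to look at then are again H2-N5 and H2-C2: 94% into the stretch of the path in which the bonds change, the electronic energy at B3LYP-D3(BJ)/def2-SVP in the gas phase stands at 12.5 kcal/mol above the minimum at the reactant end of the path; H2-N5 is 1.02 Å long (bond order 0.82), H2-C2 is 1.93 Å long (0.06).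

The path goes on beyond the point at 94% of that stretch: the energy there is still 8.1 kcal/mol above the minimum at the product end of the path. The step has a reaction energy that comes to 4.4 kcal/mol between the minima at the two ends of the path, in electronic energy at B3LYP-D3(BJ)/def2-SVP in the gas phase.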